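Look at the reactant with me before any energy comes up: `C1[C@H:1]([OH:4])[C@@H:6]1[C:9]#[N:2]`. What do you see? A ring of three carbons. C1 carries the hydroxyl group, O4 with its hydrogen H4. The neighbouring ring carbon C6 carries the cyano group, C9 and N2. The remaining ring carbon is a plain methylene and bears no label.

Now set the product beside it: `C([CH:1]=[O:4])[CH:6]=[C:9]=[NH:2]`. The ring is gone. Which bonds had to change? H4 has moved from oxygen to nitrogen, so O4-H4 breaks and N2-H4 forms. Between the two substituted carbons, C1-C6 breaks, and that opens the ring. As for the bonds left over, O4-C1 rises to a double bond, which turns C1 into an aldehyde carbon. C6-C9 rises to a double bond. C9-N2 is drawn triple in the reactant and double in the product.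

Can all of this happen in one step? Count the atoms that take part: C1, O4, H4, N2, C9, C6. At the saddle point these reacting atoms form a ring of six atoms, and the hydrogen is handed across it.

How high is the barrier, and how does the number depend on the level chosen? A convention comes before the numbers: barriers are counted from the minimum at the reactant end of the path; unless something else is named they are given in electronic energy, in the gas phase, at B3LYP-D3(BJ)/def2-SVP. The saddle point and the minima on both sides of it were optimised at that level, and every other level is a single point on those geometries.

For the level of the geometries, the calculation finds a 28.3 kcal/mol barrier in electronic energy above the minimum at the reactant end of the path at B3LYP-D3(BJ)/def2-SVP in the gas phase. The two ends of the path are separated by a reaction energy of 2.8 kcal/mol in electronic energy between the minima at the two ends of the path at B3LYP-D3(BJ)/def2-SVP in the gas phase.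

What happens once the dispersion correction is left out of the name? You then get a 29.2 kcal/mol barrier in electronic energy above the minimum at the reactant end of the path at B3LYP/def2-SVP//B3LYP-D3(BJ)/def2-SVP in the gas phase. Put as a shift, in electronic energy in the gas phase, the change from B3LYP-D3(BJ)/def2-SVP to B3LYP/def2-SVP//B3LYP-D3(BJ)/def2-SVP moves the barrier, counted from the minimum at the reactant end of the path, by 1.0 kcal/mol, which counts as about the same. Beside it stands a reaction energy of 2.3 kcal/mol in electronic energy between the minima at the two ends of the path at B3LYP/def2-SVP//B3LYP-D3(BJ)/def2-SVP in the gas phase.

And the remaining level, with another functional and another basis set? Here the computed values are a 35.5 kcal/mol barrier in electronic energy above the minimum at the reactant end of the path at M06-2X/def2-TZVP//B3LYP-D3(BJ)/def2-SVP in the gas phase and a reaction energy of 10.6 kcal/mol in electronic energy between the minima at the two ends of the path at M06-2X/def2-TZVP//B3LYP-D3(BJ)/def2-SVP in the gas phase. Against the level of the geometries, in electronic energy in the gas phase, the change from B3LYP-D3(BJ)/def2-SVP to M06-2X/def2-TZVP//B3LYP-D3(BJ)/def2-SVP raises the barrier, counted from the minimum at the reactant end of the path, by 7.3 kcal/mol.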